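Which groups sit on the atoms that react? The reaction as drawn is `COC[N:2]=[N+:7]=[N-:4].C/[CH:3]=[CH:6]/OC(F)(F)F>>COC[N:2]1[N:7]=[N:4][C@@H:3](C)[C@@H:6]1OC(F)(F)F`. N2 carries the methoxymethyl group, C6 carries the oxygen of the trifluoromethoxy group, and C3 carries a methyl group. The step drawn here, read from left to right, is a 1,3-dipolar cycloaddition of an azide to an alkene. N2-C6 and N4-C3 are the new bonds, C6-C3 drops to a single bond, and N2-N7 drops to a single bond as well. The product holds a ring of five atoms.

What could one say before computing anything? The forecaster judged the oxygen on C6 a weak donor because of the three fluorine atoms behind it. It reasoned that this weak donor and the alkyl groups should fix the height of the barrier. The forecaster reasoned that the reaction energy would be negative because two pi bonds would be traded for two sigma bonds. It expected the azide to shed its charge separation as well. It also expected the new ring and the lost conjugation of the azide to take some of that gain back.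

How high is the climb, then? A number needs a convention first: unless something else is named, an energy here is an electronic energy at ωB97M-V/def2-TZVP on geometries from B3LYP-D3(BJ)/def2-SVP in the gas phase and a barrier is counted from the separated molecules. The calculation finds a barrier of 22.8 kcal/mol at ωB97M-V/def2-TZVP//B3LYP-D3(BJ)/def2-SVP in the gas phase, in electronic energy, above the separated molecules. The blind forecast of 20.0 kcal/mol for the barrier in electronic energy above the separated molecules at ωB97M-V/def2-TZVP//B3LYP-D3(BJ)/def2-SVP in the gas phase was 2.8 kcal/mol too low.

Is that the barrier, or only one kind of it? With zero-point energy the saddle point stands at a barrier of 23.8 kcal/mol at ωB97M-V/def2-TZVP//B3LYP-D3(BJ)/def2-SVP in the gas phase, in electronic energy with zero-point energy, above the separated molecules. Enthalpy brings a barrier of 23.2 kcal/mol at ωB97M-V/def2-TZVP//B3LYP-D3(BJ)/def2-SVP in the gas phase, in enthalpy, above the separated molecules. Free energy brings a barrier of 37.2 kcal/mol at ωB97M-V/def2-TZVP//B3LYP-D3(BJ)/def2-SVP in the gas phase, in free energy (harmonic, 1 atm), above the separated molecules. On the geometry's own level, going from electronic energy to free energy (harmonic, 1 atm) at B3LYP-D3(BJ)/def2-SVP in the gas phase raises the barrier, counted from the separated molecules, by 14.4 kcal/mol.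

What about the soft vibrations? The treatment of low modes after Grimme gives each vibration an entropy between that of a harmonic oscillator and that of a free rotor, closer to the rotor the softer the vibration, and it leaves zero-point energy and enthalpy harmonic. That treatment brings a barrier of 37.9 kcal/mol at ωB97M-V/def2-TZVP//B3LYP-D3(BJ)/def2-SVP in the gas phase, in free energy (low modes after Grimme, 1 atm), above the separated molecules. A change of standard state brings a barrier of 35.3 kcal/mol at ωB97M-V/def2-TZVP//B3LYP-D3(BJ)/def2-SVP in the gas phase, in free energy (harmonic, 1 M), above the separated molecules. Both changes at once bring a barrier of 36.0 kcal/mol at ωB97M-V/def2-TZVP//B3LYP-D3(BJ)/def2-SVP in the gas phase, in free energy (low modes after Grimme, 1 M), above the separated molecules.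

Does the value hang on the functional? With the saddle point and the minima on both sides kept as optimised at B3LYP-D3(BJ)/def2-SVP, the barrier in electronic energy above the separated molecules in the gas phase comes to 16.1 kcal/mol at B3LYP-D3(BJ)/def2-SVP, 21.2 kcal/mol at M06-2X/6-311+G(d,p), 15.9 kcal/mol at PBE0-D3(BJ)/def2-SVP and 22.8 kcal/mol at ωB97M-V/def2-TZVP. Pair by pair, from B3LYP-D3(BJ)/def2-SVP to M06-2X/6-311+G(d,p)//B3LYP-D3(BJ)/def2-SVP the barrier, counted from the separated molecules, rises by 5.1 kcal/mol; both barriers are in electronic energy in the gas phase. For the remaining functional, from B3LYP-D3(BJ)/def2-SVP to PBE0-D3(BJ)/def2-SVP//B3LYP-D3(BJ)/def2-SVP the barrier, counted from the separated molecules, moves by 0.2 kcal/mol: the two values count as about the same; both barriers are in electronic energy in the gas phase.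

And the medium? At B3LYP-D3(BJ)/def2-SVP, in electronic energy, a conductor-like polarizable continuum model of acetonitrile in place of the gas phase moves the barrier, counted from the separated molecules, by 0.8 kcal/mol: the two values count as about the same. Next, at B3LYP-D3(BJ)/def2-SVP, in electronic energy, the SMD (solvation model based on density) continuum model of acetonitrile in place of the gas phase moves the barrier, counted from the separated molecules, by 0.7 kcal/mol: the two values count as about the same. For the second solvent, at B3LYP-D3(BJ)/def2-SVP, in electronic energy, a conductor-like polarizable continuum model of toluene in place of the gas phase moves the barrier, counted from the separated molecules, by 0.6 kcal/mol: the two values count as about the same. Then, at B3LYP-D3(BJ)/def2-SVP, in electronic energy, the SMD (solvation model based on density) continuum model of toluene in place of the gas phase moves the barrier, counted from the separated molecules, by 0.8 kcal/mol: the two values count as about the same.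

Where does the step lead? The geometry's own level reports a -26.3 kcal/mol reaction energy at B3LYP-D3(BJ)/def2-SVP in the gas phase, in electronic energy, between the minima at the two ends of the path. The path also has a -30.6 kcal/mol reaction energy at ωB97M-V/def2-TZVP//B3LYP-D3(BJ)/def2-SVP in the gas phase, in electronic energy, between the minima at the two ends of the path. The relaxed partners give a -36.6 kcal/mol reaction energy at ωB97M-V/def2-TZVP//B3LYP-D3(BJ)/def2-SVP in the gas phase, in electronic energy, between the separate, relaxed molecules of the two sides. The blind forecast of -30.0 kcal/mol for the reaction energy in electronic energy between the separate, relaxed molecules of the two sides at ωB97M-V/def2-TZVP//B3LYP-D3(BJ)/def2-SVP in the gas phase was 6.6 kcal/mol too high.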